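`C[BH-:4](C)[N+:8](C(F)F)=[C:9](C)C>>C[B:4](C)[N:8](C(F)F)[CH:9](C)C`

`COC(=O)C[N+:8]([BH-:4](C)C)=[C:9](C)C>>COC(=O)C[N:8]([B:4](C)C)[CH:9](C)C`

Read from left to right, both reactions drawn here are of one class: each is a hydride shift from boron to carbon in the Lewis adduct of a borane and an imine.

Both reactions share the same reacting core. B4 carries two methyl groups and the hydrogen H4 and is bonded to N8; N8 is joined by a double bond to C9, which bears two methyl groups. As drawn, B4 has a formal negative charge and N8 a formal positive charge. The same change is drawn in both members: the B4-H4 bond breaks, the H4-C9 bond forms, and C9-N8 drops to a single bond. One group separates the two reactants. It sits on N8, the atom that links B4 to C9, one bond from each of the two atoms that exchange H4. In the difluoromethyl member that group is a carbon bearing two fluorine atoms and one hydrogen. In the (methoxycarbonyl)methyl member it is a methylene carbon joined to the carbonyl carbon of a methyl ester. Each product is a neutral molecule with a three-coordinate boron: B4 keeps its two methyl groups and its bond to N8, and C9, now bonded to the former H4, is the central carbon of an isopropyl group on N8. N8 carries three single bonds, to B4, to C9 and to the changed group.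

Electronic energy and the gas phase hold for every barrier here; the energies at both levels rest on the geometries optimised at B3LYP-D3(BJ)/def2-SVP; either member's barrier starts from the reactant at its lowest located minimum; gaps of 1.0 kcal/mol or less are left uncalled. The difluoromethyl member comes to a barrier of 20.7 kcal/mol at B3LYP-D3(BJ)/def2-SVP, the (methoxycarbonyl)methyl member to one of 24.4 kcal/mol; between the two lies a gap of 3.7 kcal/mol, the difluoromethyl member being the lower. The barriers at ωB97M-V/def2-TZVP are 21.4 kcal/mol for the difluoromethyl member and 23.6 kcal/mol for the (methoxycarbonyl)methyl member; the difluoromethyl member's is the lower by 2.2 kcal/mol. With the change of level the difluoromethyl member's barrier moves by +0.7 kcal/mol and the (methoxycarbonyl)methyl member's by -0.8 kcal/mol; the (methoxycarbonyl)methyl member's barrier less the difluoromethyl member's makes a gap of +3.7 kcal/mol before the change and of +2.2 kcal/mol after, a move of 1.5 kcal/mol. Taking the counted pairs of the class together, 115 pairs of 80 reactions, the same change of level moves a barrier by 0.7 kcal/mol in the median and a pair's gap by 0.8 kcal/mol, sizes without sign; eight of ten gaps move by 1.5 kcal/mol or less; of the 75 pairs whose gap is called at B3LYP-D3(BJ)/def2-SVP, the order is kept at ωB97M-V/def2-TZVP by 65, turned round by none and too close to call for 10; this pair is among those counted. With a further pair of the class in view, carry the gap over from B3LYP-D3(BJ)/def2-SVP to ωB97M-V/def2-TZVP unchanged and allow 1.5 kcal/mol, which covers eight cases of ten; a barrier by itself moves by 0.7 kcal/mol in the median, no further than a gap (0.8 kcal/mol); none of these numbers says how accurate either level is. Worked on this pair: a move of 1.5 kcal/mol, within the 1.5 kcal/mol that eight of ten keep; and the order stands: the lower barrier is the difluoromethyl member's at B3LYP-D3(BJ)/def2-SVP and at ωB97M-V/def2-TZVP.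

How often such an estimate holds was counted on some computed cases of the class; for further cases it may hold less often.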